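`c1ccc(O[C@H:7]2[CH:2]=[N:9][CH2:1]2)cc1>>c1ccc(O/[CH:7]=[CH:2]/[N:9]=[CH2:1])cc1`

`CC(C)[C@H:7]1[CH:2]=[N:9][CH2:1]1>>CC(C)/[CH:7]=[CH:2]/[N:9]=[CH2:1]`

The two reactions drawn here belong to one class: read from left to right, each is a four-electron ring opening of a 1-azetine.

The single change between the two structures is the group on C7: a phenoxy group, bound through its oxygen, in the phenoxy member, and an isopropyl group, bound through its central carbon, in the isopropyl member. Each reactant is a four-membered ring of three carbons and one nitrogen, holding one carbon-nitrogen double bond. Round the ring, C7 is joined to C2, C2 to N9, N9 to C1, and C1 to C7; C2-N9 is the double bond, C1 is a methylene carbon, and C7 is a stereocentre. The same changes are drawn in both members. C7-C1 breaks, and no new bond forms. C2-N9 drops to a single bond, C7-C2 rises to a double bond, and N9-C1 rises to a double bond. The varied group sits directly on C7, one end of the bond that breaks, and it stays on C7 in the product. Each product is an open chain running C7, C2, N9, C1, with a methylene end at C1 and the group on C7 drawn trans to N9 across C7-C2.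

No structure is optimised anew for either level: the geometries are those of B3LYP-D3(BJ)/def2-SVP; the numbers compared are electronic energies in the gas phase; at 1.0 kcal/mol or less a gap counts as too close to call; both members' barriers are counted from the reactant at its lowest located minimum.

For the phenoxy member the barrier at B3LYP/def2-SVP is 26.4 kcal/mol, for the isopropyl member it is 32.8 kcal/mol, a gap of 6.4 kcal/mol with the phenoxy member as the lower.

The phenoxy member's barrier stands at 26.9 kcal/mol and the isopropyl member's at 33.2 kcal/mol at B3LYP-D3(BJ)/def2-SVP, a gap of 6.3 kcal/mol with the phenoxy member as the lower.

The barriers move by +0.5 kcal/mol for the phenoxy member and by +0.4 kcal/mol for the isopropyl member between B3LYP/def2-SVP and B3LYP-D3(BJ)/def2-SVP; the isopropyl member's barrier less the phenoxy member's makes a gap of +6.4 kcal/mol before the change and of +6.3 kcal/mol after, a move of 0.1 kcal/mol.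

With 399 pairs of 336 reactions of this class counted, by size, the median move is 0.3 kcal/mol for a barrier and 0.2 kcal/mol for a gap, and eight gaps of ten move by 0.8 kcal/mol or less; among the 266 pairs with a called gap at B3LYP/def2-SVP the order is the same at B3LYP-D3(BJ)/def2-SVP for 254, the other way round for none and too close to call for 12; the count holds this pair too.

Should a further pair of this class come up, the gap at B3LYP-D3(BJ)/def2-SVP is estimated as the gap at B3LYP/def2-SVP, plus or minus 0.8 kcal/mol in eight cases of ten; a barrier by itself moves by 0.3 kcal/mol in the median, more than a gap (0.2 kcal/mol) but less than twice as far; the 0.8 kcal/mol comes from the spread of the gaps' moves and holds nothing of the error of either level.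

Here the gap moves by 0.1 kcal/mol and so lies within the 0.8 kcal/mol that eight of ten keep; the pair's order holds: the phenoxy member has the lower barrier at B3LYP/def2-SVP and at B3LYP-D3(BJ)/def2-SVP.

How often such an estimate holds was counted on some computed cases of the class; for further cases it may hold less often.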